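`CS(=O)(=O)/[CH:5]=[CH:9]/[CH:8]=[CH2:7].C=C[CH:4]=[O:2]>>C=C[C@@H:4]1[C@H:5](S(C)(=O)=O)[CH:9]=[CH:8][CH2:7][O:2]1`

`COC/[CH:5]=[CH:9]/[CH:8]=[CH2:7].C=C[CH:4]=[O:2]>>C=C[C@@H:4]1[C@H:5](COC)[CH:9]=[CH:8][CH2:7][O:2]1`

The pair shown is made of two reactions of a single class: from left to right as drawn, a hetero-Diels-Alder reaction of a diene with a heterodienophile each time.

The one change between the two reactions is the group on C5: the methylsulfonyl member carries a methylsulfonyl group there, bound through sulfur, and the methoxymethyl member carries a methoxymethyl group, bound through its methylene carbon. On the left-hand side of each reaction stand two separate molecules. One is an open chain of four carbons, C5, C9, C8 and C7, with double bonds at C5-C9 and C8-C7 and a methylene end at C7. Its partner is an aldehyde with the carbonyl bond C4-O2 and a vinyl group on C4. On the right-hand side of each reaction stands one molecule, built on a six-membered ring of O2, C4, C5, C9, C8 and C7. Two bonds are new in both members: C5-C4 forms and C7-O2 forms, and these close the ring. C5-C9 drops to a single bond, C8-C7 drops to a single bond, and C4-O2 drops to a single bond, while C9-C8 rises to a double bond. The changed group sits directly on C5, an atom whose bonds change: on the left-hand side C5 is an end of the chain, and on the right-hand side it is a ring carbon bonded to C4 and C9.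

The structures of reactants and products were optimised once, in the gas phase, and both media use them; reaction energies are ranked with their signs, the more negative being the lower, and not ranked at 1.0 kcal/mol or less apart; neither the kind of energy nor the level changes: each number is an electronic reaction energy at B3LYP-D3(BJ)/def2-SVP; both reaction energies are defined alike: the difference between the separate, relaxed molecules of the two sides, with the left-hand side subtracted. In the gas phase, -28.1 kcal/mol is computed as the reaction energy of the methylsulfonyl member, -20.8 kcal/mol as that of the methoxymethyl member; the difference comes to 7.3 kcal/mol, and the lower value belongs to the methylsulfonyl member. For the reaction energy in a conductor-like polarizable continuum model of toluene the calculation returns -26.0 kcal/mol for the methylsulfonyl member and -19.3 kcal/mol for the methoxymethyl member; the difference comes to 6.7 kcal/mol, and the lower value belongs to the methylsulfonyl member. The methoxymethyl member's reaction energy less the methylsulfonyl member's equals the energy of an exchange on paper, in which the methoxymethyl member's reaction runs forwards and the methylsulfonyl member's backwards. From the gas phase to the conductor-like model of toluene, +2.1 kcal/mol is the shift of the methylsulfonyl member's reaction energy and +1.5 kcal/mol that of the methoxymethyl member's; with its sign, the difference is +7.3 kcal/mol before and +6.7 kcal/mol after the change, 0.6 kcal/mol apart. From 470 reactions of this class 479 pairs were formed and counted: the median shift of a reaction energy is 1.1 kcal/mol in size, the median change of a difference 0.3 kcal/mol; eight in ten differences change by 0.7 kcal/mol or less; a lower member can be named in the gas phase in 337 pairs: in the conductor-like model of toluene the same member is lower in 324, the other in none, and the call is too close in 13; that count includes this pair. In the case of one more pair from this class, take the difference as it stands in the gas phase and use that value in the conductor-like model of toluene: eight pairs out of ten stay within 0.7 kcal/mol; in 324 of the 337 ranked pairs the lower member stays the same; for a single reaction energy the median shift is 1.1 kcal/mol, two times the difference's 0.3 kcal/mol or more; agreement between the two settings is counted; the accuracy of the continuum model is a separate matter. This pair's own difference changes by 0.6 kcal/mol between the two settings, within the rule's 0.7 kcal/mol; the methylsulfonyl member stays the lower member, in the gas phase and in the conductor-like model of toluene.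

How often such an estimate holds was counted on some computed cases of the class; for further cases it may hold less often.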